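The bonds to be made and broken can be read from `C1C[N+:6]([O-:1])=[CH:7]C1.C[C:8](C(F)(F)F)=[CH2:5]>>C[C@:8]1(C(F)(F)F)[C@H:7]2CCC[N:6]2[O:1][CH2:5]1`. C7-C8 and O1-C5 are the two new bonds: O1 has to reach C5, and C7 has to reach C8. No bond is drawn as cut through, but C7-N6 drops to a single bond and C8-C5 drops to a single bond in the same step. As drawn, from left to right, this step is a 1,3-dipolar cycloaddition of a nitrone to an alkene.

The nitrone `[O-:1][N+:6]1=[CH:7]CCC1` carries O1 on N6, with the formal negative charge on O1 and the formal positive charge on N6. A double bond joins N6 to C7, and both atoms belong to a ring of five atoms completed by three methylene groups. In the alkene `[CH2:5]=[C:8](C)C(F)(F)F`, C5 is the methylene end, and C8 at the other end bears a methyl group and a trifluoromethyl group. The product `C[C@@:8]1(C(F)(F)F)[CH2:5][O:1][N:6]2CCC[C@@H:7]21` is neutral at N6 and O1, and its new ring of five atoms runs through O1, C5, C8, C7 and N6, sharing C7-N6 with the old ring.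

The saddle point of this path is exo, and the reacting atoms there form a ring of five atoms. It and the minima on both sides were optimised at B3LYP-D3(BJ)/def2-SVP in the gas phase; every other level here is a single point on those geometries. How high is the barrier at each level, and how far apart do the numbers lie? What reaction energy belongs to each level?

What follows is electronic energy at B3LYP-D3(BJ)/def2-SVP in the gas phase, with each barrier counted from the separated molecules, wherever nothing else is named. The optimisation level yields a 5.2 kcal/mol barrier at B3LYP-D3(BJ)/def2-SVP in the gas phase, in electronic energy, above the separated molecules. The first of the single points gives an 8.8 kcal/mol barrier at M06-2X/6-311+G(d,p)//B3LYP-D3(BJ)/def2-SVP in the gas phase, in electronic energy, above the separated molecules. For the second single point, the calculation finds an 11.9 kcal/mol barrier at M06-2X/def2-TZVP//B3LYP-D3(BJ)/def2-SVP in the gas phase, in electronic energy, above the separated molecules.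

Now the other end of the path, the product against the separate reactants. Here the optimisation level yields a reaction energy of -27.0 kcal/mol at B3LYP-D3(BJ)/def2-SVP in the gas phase, in electronic energy, between the separate, relaxed molecules of the two sides. The first single point comes out with a reaction energy of -32.1 kcal/mol at M06-2X/6-311+G(d,p)//B3LYP-D3(BJ)/def2-SVP in the gas phase, in electronic energy, between the separate, relaxed molecules of the two sides. The second single point has a reaction energy of -29.2 kcal/mol at M06-2X/def2-TZVP//B3LYP-D3(BJ)/def2-SVP in the gas phase, in electronic energy, between the separate, relaxed molecules of the two sides.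

What separates each single point from the level of the geometries, for the barrier? For the first single point, in electronic energy in the gas phase, the change from B3LYP-D3(BJ)/def2-SVP to M06-2X/6-311+G(d,p)//B3LYP-D3(BJ)/def2-SVP raises the barrier, counted from the separated molecules, by 3.6 kcal/mol. For the second, in electronic energy in the gas phase, the change from B3LYP-D3(BJ)/def2-SVP to M06-2X/def2-TZVP//B3LYP-D3(BJ)/def2-SVP raises the barrier, counted from the separated molecules, by 6.7 kcal/mol. Endo and exo go by the alkene's methyl group here, and not by its trifluoromethyl group.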